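Question: for the step `C/[CH:4]=[NH+:3]/[CH-:6]N.C[CH2:7]O>>C[CH2:4][NH:3][CH:6](N)[CH:7](C)O`, how high is the barrier, and what does each further level of theory give for it on the optimised structures?

Answer. Start from the structures as drawn. In `C/[CH:4]=[NH+:3]/[CH-:6]N`, C4 carries a methyl group and one hydrogen and is drawn with a double bond to N3. N3 bears a hydrogen and the formal positive charge. C6, on the other side of N3, bears the formal negative charge, one hydrogen and an amino group. In `C[CH2:7]O`, C7 carries a methyl group, a hydroxyl group and the hydrogen H7. The product `C[CH2:4][NH:3][CH:6](N)[CH:7](C)O` has no formal charges.

Comparing the two sides tells which bonds must change. C6-C7 forms and joins the two molecules. C4-H7 forms, while C7-H7 breaks, so H7 passes from the alcohol carbon to C4. C4-N3 drops to a single bond. At the saddle point the reacting atoms C6, N3, C4, H7 and C7 form a ring of five atoms.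

Two things are open. How high is the barrier at the level that gave the geometries? What do the other levels give for it on those geometries?

An energy needs its convention: what follows is electronic energy at B3LYP-D3(BJ)/def2-SVP in the gas phase wherever nothing else is named, with each barrier counted from the separated molecules. For the geometry's own level, the calculation finds a 19.0 kcal/mol barrier in electronic energy above the separated molecules at B3LYP-D3(BJ)/def2-SVP in the gas phase.

Next comes the level that differs from it in name only by the dispersion term, with a 25.3 kcal/mol barrier in electronic energy above the separated molecules at B3LYP/def2-SVP//B3LYP-D3(BJ)/def2-SVP in the gas phase. On the part of that term, at B3LYP-D3(BJ)/def2-SVP, in electronic energy, the D3(BJ) dispersion term lowers the barrier, counted from the separated molecules, by 6.3 kcal/mol.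

Then come the two levels with the other basis set, one after another. The single points at the one yield a 23.2 kcal/mol barrier in electronic energy above the separated molecules at M06-2X/def2-TZVP//B3LYP-D3(BJ)/def2-SVP in the gas phase. As for the shift, going from B3LYP-D3(BJ)/def2-SVP to M06-2X/def2-TZVP//B3LYP-D3(BJ)/def2-SVP, in electronic energy in the gas phase, raises the barrier, counted from the separated molecules, by 4.2 kcal/mol.

The remaining level returns a 21.7 kcal/mol barrier in electronic energy above the separated molecules at ωB97M-V/def2-TZVP//B3LYP-D3(BJ)/def2-SVP in the gas phase. Here, going from B3LYP-D3(BJ)/def2-SVP to ωB97M-V/def2-TZVP//B3LYP-D3(BJ)/def2-SVP, in electronic energy in the gas phase, raises the barrier, counted from the separated molecules, by 2.7 kcal/mol.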